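At the transition state, which of the two new carbon-carbon bonds is the shorter one? Let us write the step on the board and read it slowly: `C(NCCOc1c(C2CN(CCC=2)C)nsn1)(c1ccc(-[c:6]2[n:5][n:7][c:11]([n:2][n:4]2)C)cc1)=O.CO[CH:9]=[CH2:1]>>[C@@:11]12(C)[N:2]=[N:4][C@:6]([CH2:1][C@@H:9]2OC)([N:5]=[N:7]1)c1ccc(C(=O)NCCOc2nsnc2C2CN(C)CCC=2)cc1`

This is a cycloaddition of an alkene to a tetrazine, as far as the bicycle that still holds nitrogen.

We begin with the atoms of the ring, which holds C6, N5, N7, C11, N2 and N4. C6 bears a benzene ring, and an amide group sits on that benzene ring opposite C6. C11 bears a methyl group. In the methyl vinyl ether, C9 carries the methoxy group and C1 is the methylene end. Two bonds form, C6-C1 and C11-C9, and the product is a bicycle with the methylene end on the aryl-bearing carbon and the methoxy-bearing carbon on the methyl-bearing one. C1-C9 falls to a single bond. In the ring, N5-C6, C6-N4, C11-N7 and C11-N2 each drop to a single bond, while N7-N5 and N4-N2 rise to double bonds.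

So the questions on our board are these. Do the two new bonds look alike at the transition state? How far has each old bond changed there? Which partner gives up electrons? How large is the barrier?

Take the lengths. C6-C1 at the saddle, 1.99 Å, is shorter than C11-C9, 2.22 Å. Against these we set C6-C1 at 1.55 Å at the path's end and C11-C9 at 1.56 Å at the product end.

We need one convention now: the charges and the Wiberg bond orders are from GFN2-xTB. What do the new bonds look like in those terms? The saddle point carries a C6-C1 bond order of 0.41 at the saddle and a C11-C9 bond order of 0.25. And the bonds of the two reactants? The alkene bond of the ether shows a C1-C9 bond order of 1.43 in the transition state. Around C6 we read an N5-C6 bond order of 1.17 and a C6-N4 bond order of 1.19. Around C11 we read a C11-N7 bond order of 1.25 and a C11-N2 bond order of 1.25. The nitrogen pairs show an N7-N5 bond order of 1.56 and an N4-N2 bond order of 1.54.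

Now, which way does charge go between the partners? The methyl vinyl ether has given up electron density at the transition state, and the substrate has taken up electron density at the transition state.

That leaves the energy. How high is the climb, and where does the step finish?

OrbMol v2 (a neural network potential) yielded energies and structures. The potential approximates ωB97M-V/def2-TZVPD. Energies and geometries both include a correction from a small network taught on like steps at the potential's target DFT level. For what comes next, the scale is gas-phase electronic energy, from the separate molecules. The calculation gives a barrier of 14.4 kcal/mol. For the whole step we write down a -17.4 kcal/mol reaction energy, between the separate, relaxed molecules of both sides. The barrier rests on one initial conformer.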